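Groups on the reacting atoms, straight off the drawing: `COC(=O)[N-:4]/[N+:3](C)=[N:9]/C.C1C[CH:8]=[CH:2]O1>>COC(=O)[N:4]1[N:3](C)[N:9](C)[C@@H:2]2OCC[C@H:8]12`. N4 carries the methoxycarbonyl group, with its carbonyl carbon bonded directly to N4; N3 and N9 carry a methyl group each; C2 carries the ring oxygen and C8 a ring methylene. As drawn, from left to right, this step is a 1,3-dipolar cycloaddition of an azimine to an alkene.

The azimine `C/[N:9]=[N+:3](\C)[N-:4]C(=O)OC` is an open chain of three nitrogens. N4 stands at one end with a formal negative charge, N3 in the middle with a formal positive charge, and N9 at the other end, doubly bonded to N3. The alkene `[CH:8]1=[CH:2]OCC1` is a ring of five atoms, one oxygen and four carbons, with its double bond at C2-C8. Each of these two alkene carbons bears one hydrogen. C2 is bonded to the oxygen; C8 is bonded to a methylene, and a second methylene links that one to the oxygen. The two ends of the nitrogen chain differ, and so do the two alkene carbons.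

Two bonds form: N9-C2 and N4-C8. N9-N3 drops to a single bond, and C2-C8 drops to a single bond. This pairing joins the methyl-bearing N9 to the oxygen-bearing C2, and the methoxycarbonyl-bearing N4 to C8. At the saddle point the reacting atoms N4, N3, N9, C2 and C8 form a ring of five atoms, and this transition state is exo.

The product `COC(=O)[N:4]1[C@H:8]2CCO[C@H:2]2[N:9](C)[N:3]1C` holds a new five-membered ring of three nitrogens and two carbons, fused to the oxygen ring at C2-C8, and the formal charges are gone. Besides its ring partner, C2 now bears N9, the oxygen and one hydrogen; C8 bears N4, the methylene and one hydrogen.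

Both barriers are electronic energies in the gas phase, counted from the separated molecules, on geometries from B3LYP-D3(BJ)/def2-SVP. This step's barrier is 11.6 kcal/mol at B3LYP/def2-SVP and 2.5 kcal/mol at B3LYP-D3(BJ)/def2-SVP: it moves by -9.1 kcal/mol. The 154 steps of its class computed alike show -10.3 kcal/mol in the median for that change, eight of ten between -11.6 kcal/mol and -8.5 kcal/mol: this step lies inside that span. What to allow for on a next step of this class computed alike: 1.8 kcal/mol around the barrier at B3LYP/def2-SVP with the class's median added, as in eight of ten or more of these steps. For this step the sum is 1.3 kcal/mol and the barrier at B3LYP-D3(BJ)/def2-SVP 2.5 kcal/mol: 1.2 kcal/mol apart, within the allowance. On the same geometries the more reliable ωB97M-V/def2-TZVP gives this step a barrier of 10.6 kcal/mol.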